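`COC(OC)[C:6](=[O:2])[CH:8]=[C:3]=[O:10].CO[C:4]#[CH:5]`

Two bonds have to be made, O2-C4 and C3-C5, and the labels of `COC(OC)[C:6](=[O:2])[CH:8]=[C:3]=[O:10].CO[C:4]#[CH:5]>>COC(OC)[c:6]1[o:2][c:4](OC)[cH:5][c:3](=[O:10])[cH:8]1` show where they go. The step drawn here, read from left to right, is a [4+2] cycloaddition of an alpha-oxoketene with an alkyne to a 4H-pyran-4-one. The alpha-oxoketene `COC(OC)[C:6](=[O:2])[CH:8]=[C:3]=[O:10]` holds a short unsaturated chain: the carbonyl oxygen O2 is double-bonded to C6, C6 is singly bonded to C8, C8 is double-bonded to the ketene carbon C3, and C3 is double-bonded to the ketene oxygen O10. C8 carries one hydrogen and stands between the carbonyl carbon C6 and the ketene carbon C3. C6 also bears the dimethoxymethyl group, whose own carbon holds one hydrogen and two methoxy groups. That group stands directly on the carbon bonded to O2, and it passes into the product unchanged. The alkyne `[CH:5]#[C:4]OC` has a carbon-carbon triple bond between C4 and C5. C4 bears a methoxy group through its oxygen, and C5 is the terminal carbon, with one hydrogen. The new bond O2-C4 joins the carbonyl oxygen to the alkyne carbon that bears the methoxy group. The new bond C3-C5 joins the ketene carbon to the alkyne carbon that bears hydrogen. The product `CO[c:4]1[cH:5][c:3](=[O:10])[cH:8][c:6](C(OC)OC)[o:2]1` contains a six-membered ring of five carbons and one oxygen. Read around that ring from O2, the sequence is C4 with its methoxy group, C5 with hydrogen, C3 with O10, C8 with hydrogen, and C6 with the dimethoxymethyl group. The other bonds of the ring change their order as drawn. O2-C6 drops to a single bond, and C8-C3 drops to a single bond. C4-C5 drops to a double bond, and C6-C8 rises to a double bond. C3-O10 is drawn as a double bond on both sides, in the ketene and in the ring carbonyl of the product. All atoms of the two reactants stay in the one product, and C3 ends three bonds from O2 in either direction around the ring. How far a bond has come means the share that it has made of its change in Wiberg bond order between the path's two ends; energies are electronic, at B3LYP-D3(BJ)/def2-SVP, in the gas phase, counted from the complex of the two partners. 10.7 kcal/mol is the barrier, -66.3 kcal/mol the reaction energy. At the saddle point O2-C4 measures 2.60 Å (bond order 0.03) and C3-C5 measures 2.10 Å (bond order 0.31). 16%: so far, on the mean, the two forming bonds have come at the saddle point; over 244 steps of the class, computed alike, the median is 24%, and the middle eight tenths run from 15% to 27%: this step lies at the lower edge of that span, within a point of its end. These steps split at their median reaction energy, -58.4 kcal/mol: the more downhill half has its saddle points at a median of 23%, the other half at 25%: in this class the bonds have come less far at the saddle points of the more downhill steps; this step is of the more downhill half. The 154 classes computed alike, cut in three by their median reaction energies: in the most downhill third (-108.0 kcal/mol to -35.0 kcal/mol) the classes' saddle points lie at a median of 26%, in the middle third at 39%, in the third at the uphill end (-10.0 kcal/mol to +38.3 kcal/mol) at 51%; this step's class, at -58.4 kcal/mol, is of the first third; for related steps textbooks know this direction, the more downhill the earlier the saddle point, as the Hammond postulate. Of every 100 steps of this step's class 0 have the bond in O2-C4's place further along at the saddle point, 67 the one in C3-C5's place, and in 33 the two are level or no call can be made; in this step C3-C5 is the further along. Eight of ten or more of the steps of this step's class keep within 9 points of its median; allow for as much on a next step of the class; less far the more downhill that next step is.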